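What can be read off the drawn structures, and what has to be asked of a calculation? The whole change is `CC[C:2](C)=[N+:6]=[N-:3].C[Se][CH:8]=[CH2:4]>>CC[C@@:2]1(C)[N:6]=[N:3][CH2:4][C@H:8]1[Se]C`. In `CC[C:2](C)=[N+:6]=[N-:3]` the carbon C2 carries an ethyl group and a methyl group and is double-bonded to N6, which bears the formal positive charge; N6 in turn is double-bonded to the terminal N3, which bears the formal negative charge. In `C[Se][CH:8]=[CH2:4]` the carbon C8 carries one hydrogen and the methylselanyl group, and its neighbour C4 is an unsubstituted methylene end. The product `CC[C@@:2]1(C)[N:6]=[N:3][CH2:4][C@H:8]1[Se]C` is a five-membered ring, and both C2 and C8 are stereocentres in it.

Two bonds form: C2-C8 is a new bond between the two substituted carbons, and N3-C4 is a new bond between the terminal nitrogen and the methylene end. C2-N6 drops to a single bond, and C8-C4 drops to a single bond as well. The reacting atoms C2, N6, N3, C4 and C8 form a ring of five atoms at the transition state.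

That is all the drawing tells. Three things remain open. How high is the climb? Where on the path does the transition state lie? And do the two new bonds, one with substituents at both ends and one with none at either, close in one movement or in sequence?

None of this can be discussed until the terms are fixed. On energies: unless something else is named, an energy here is an electronic energy at B3LYP-D3(BJ)/def2-SVP in the gas phase, and a barrier is counted from the complex of the two partners. On the rest: the charges are IAO charges and the bond orders are of Wiberg's kind, in the IAO basis.

Start at the reactant end of the path and look at the two gaps that have to close, the one from C2 to C8 and the one from N3 to C4. How wide are they there, and what has been paid in energy? In the calculation, at 2% of the stretch of the path in which the bonds change the electronic energy at B3LYP-D3(BJ)/def2-SVP in the gas phase is 5.5 kcal/mol above the complex of the two partners, with C2-C8 at 2.78 Å (bond order 0.05), N3-C4 at 2.69 Å (0.06).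

The next thing to know is where the top is, so that a second point can be chosen close to it. The computed path shows that the transition state comes at 46% of the stretch of the path in which the bonds change. By another measure, judged by how far the bond changes have come, the transition state is early.

Now look at the same two gaps at a point just past the top, and set the two bond orders side by side. Here at 50% of the stretch of the path in which the bonds change the electronic energy at B3LYP-D3(BJ)/def2-SVP in the gas phase is 14.2 kcal/mol above the complex of the two partners, with C2-C8 at 2.25 Å (bond order 0.39), N3-C4 at 2.17 Å (0.38).

The question of sequence needs the whole path and cannot rest on single points. Followed from end to end, along the path C2-C8 and N3-C4 change together. As for its form, the path has a single stage.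

What remains is the height itself. The path's own maximum corresponds to a 14.4 kcal/mol barrier in electronic energy above the complex of the two partners at B3LYP-D3(BJ)/def2-SVP in the gas phase. A sceptic asks whether that figure rests on one functional alone, and a single-point energy on the same geometries yields a 15.5 kcal/mol barrier in electronic energy above the complex of the two partners at ωB97M-V/def2-TZVP//B3LYP-D3(BJ)/def2-SVP in the gas phase.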